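`C[N:8]=[N+:9]=[N-:3].O=[N+]([O-])c1cccc(C[C:6]#[CH:1])c1`

Five atoms make up the ring in which the bonds change: N8, N9 and N3 from the azide chain, C1 and C6 from the triple bond. The reaction as drawn is `C[N:8]=[N+:9]=[N-:3].O=[N+]([O-])c1cccc(C[C:6]#[CH:1])c1>>C[n:8]1[n:9][n:3][cH:1][c:6]1Cc1cccc([N+](=O)[O-])c1`. The step drawn here, read from left to right, is a 1,3-dipolar cycloaddition of an azide to an alkyne.

In the azide `C[N:8]=[N+:9]=[N-:3]` a methyl group stands on N8, N9 bears the formal positive charge and N3 the formal negative charge. The other reactant, the alkyne `[CH:1]#[C:6]Cc1cccc([N+](=O)[O-])c1`, has its triple bond at the end of a short chain: C1 carries the hydrogen, and C6 carries a methylene group that joins the triple bond to a benzene ring, with a nitro group in the meta position to that methylene.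

Reading the labels across the arrow, N8 becomes bonded to C6 and N3 to C1, so the two new bonds are N8-C6 and N3-C1. In the product N8 still carries its methyl group, C6 its methylene group and C1 its hydrogen. The atoms N8, N9 and N3 stay linked to one another, as do C1 and C6, and N8-N9, N9-N3 and C6-C1 all remain bonds of the new ring. On the left of the arrow, C6-C1 is drawn as a triple bond, and N8-N9 and N9-N3 as double bonds.

Unless something else is named, an energy here is an electronic energy at B3LYP-D3(BJ)/def2-SVP in the gas phase and a barrier is counted from the complex of the two partners. By bond order is meant the Wiberg bond order in the IAO basis. Along the path the bonds change in one stage.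

The pairs of atoms to watch are N8 with C6 and N3 with C1. 2% into the stretch of the path in which the bonds change, the electronic energy at B3LYP-D3(BJ)/def2-SVP in the gas phase stands at 12.0 kcal/mol above the complex of the two partners; N8-C6 is 2.49 Å long (bond order 0.07), N3-C1 is 2.48 Å long (0.07).

Where does the transition state lie? The transition state lies at 31% of the stretch of the path in which the bonds change.

How far have the bond changes come there? Judged by how far the bond changes have come at the transition state, 23% on average (under 40% early, over 60% late), the transition state is early; the per cent of the stretch says where it lies on the way, which is another measure.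

How high is that transition state? The climb comes out as a 19.4 kcal/mol barrier at B3LYP-D3(BJ)/def2-SVP in the gas phase, in electronic energy, above the complex of the two partners. Beside it stands a 24.0 kcal/mol barrier at ωB97M-V/def2-TZVP//B3LYP-D3(BJ)/def2-SVP in the gas phase, in electronic energy, above the complex of the two partners.

On the product side of the transition state, N8-C6 and N3-C1 are again the bonds to look at. 98% into the stretch of the path in which the bonds change, the electronic energy at B3LYP-D3(BJ)/def2-SVP in the gas phase stands at 55.5 kcal/mol below the complex of the two partners; N8-C6 is 1.49 Å long (bond order 1.15), N3-C1 is 1.39 Å long (1.29). At 98% of that stretch the path is not yet at its end: the energy there lies 13.5 kcal/mol above the minimum at the product end of the path. The calculation gives a reaction energy of -69.0 kcal/mol at B3LYP-D3(BJ)/def2-SVP in the gas phase, in electronic energy, between the minima at the two ends of the path.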